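Let us put the partners on the board and read them slowly. On the left stand `CC(C)C[C:1]#[CH:3]` and `C[BH:6]C`, and on the right stands `CC(C)C/[CH:1]=[CH:3]/[B:6](C)C`. Start with C3, the terminal carbon of the triple bond. It carries one hydrogen of its own and, besides C1, nothing else. C1, its neighbour, carries a methylene group, and that methylene is joined to a carbon bearing two methyl groups. On the other partner, B6 carries two methyl groups and H6, and those three substituents are all that boron has.

Now we compare the two sides of the arrow. On the right, B6 is bonded to C3 and the former H6 is bonded to C1. So C3-B6 forms, C1-H6 forms and B6-H6 breaks: two bonds form and one breaks. C3-C1 is drawn triple on the left and double on the right. The two methyl groups stay on B6, and the chain stays on C1. The step drawn here, read from left to right, is a hydroboration of an alkyne by a free monomeric borane, boron and hydrogen adding to one side over four centres. Four atoms carry this change, C1, C3, B6 and H6, and those are the atoms we will watch.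

Before we put any numbers up, we fix the terms. Here the level is B3LYP-D3(BJ)/def2-SVP in the gas phase, energies are told in electronic energy and a barrier is measured from the complex of the two partners, save where something else is named. Bond orders are Wiberg bond orders in the IAO basis and charges are IAO charges.

Take the distances from B6 to C3 and to H6, and from H6 to C1: the point at 2% of the stretch of the path in which the bonds change has an electronic energy at B3LYP-D3(BJ)/def2-SVP in the gas phase of 1.7 kcal/mol above the complex of the two partners, with 2.25 Å for C3-B6 (bond order 0.21), 2.44 Å for C1-H6 (0.00), 1.22 Å for B6-H6 (0.94). Where does the transition state lie? The transition state lies at 34% of the stretch of the path in which the bonds change. How high is the climb to it? The calculation puts it at a barrier of 4.7 kcal/mol in electronic energy above the complex of the two partners at B3LYP-D3(BJ)/def2-SVP in the gas phase. Right beside it we write a barrier of 5.6 kcal/mol in electronic energy above the complex of the two partners at ωB97M-V/def2-TZVP//B3LYP-D3(BJ)/def2-SVP in the gas phase.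

How far have the three bonds moved at that saddle point? At the transition state the three forming and breaking bonds stand, on average, at 28% of their change in bond order; under 40% counts as early and over 60% as late, so it is early; the per cent of the stretch measures something else, the place on the way. Which of the two new bonds has come further there? At the transition state, C1-H6 is less advanced than C3-B6. And how does C3-B6 stand against the bond that breaks, B6-H6? At the transition state, C3-B6 is further along than B6-H6.

Do C3-B6 and C1-H6 change together or one after the other? Along the path C3-B6 changes before C1-H6. Where does each bond reach the middle of its change? C3-B6 reaches half of its change at 33% of the stretch of the path in which the bonds change, C1-H6 reaches half of its change at 49% of that stretch, and B6-H6 reaches half of its change at 47% of that stretch. The path has a single stage.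

Then we read C3-B6, C1-H6 and B6-H6 once more: the point at 76% of the stretch of the path in which the bonds change has an electronic energy at B3LYP-D3(BJ)/def2-SVP in the gas phase of 20.2 kcal/mol below the complex of the two partners, with 1.58 Å for C3-B6 (bond order 0.94), 1.13 Å for C1-H6 (0.81), 1.80 Å for B6-H6 (0.11). From the point at 76% of that stretch the energy has 27.9 kcal/mol yet to fall to the minimum at the product end of the path. The calculation finds a -48.1 kcal/mol reaction energy in electronic energy between the minima at the two ends of the path at B3LYP-D3(BJ)/def2-SVP in the gas phase.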